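In `[H]/N=[CH:8]\C.[H]/N=[C:5](\N)[N:9](C)C>>[H]/N=[C:8](\C)[N:9](C)C.[H]/N=[CH:5]\N`, the bonds to be made are C5-H8 and N9-C8, and those to be broken are C8-H8 and N9-C5. What changes in this step is this: a carbon-hydrogen bond forms, a carbon-nitrogen bond forms, a carbon-hydrogen bond breaks and a carbon-nitrogen bond breaks; the class of this step holds steps that start from two molecules, taken from a public data set and computed anew, that share one pattern of such changes with it. The sorting looks at the changing bonds and at which of them share an atom, at nothing beyond in the molecules; the members hold up to 9 non-hydrogen atoms. Ethanimine, `[H]/N=[CH:8]\C`, is a two-carbon imine: C8 carries H8, a methyl group and a doubly bonded imine nitrogen that bears one hydrogen. H8 is the sole hydrogen on C8. The other molecule, `[H]/N=[C:5](\N)[N:9](C)C`, is a guanidine: C5 carries a doubly bonded imine nitrogen, an amino group and N9, and it bears no hydrogen. N9 is bonded to C5 and to two methyl carbons, and it bears no hydrogen either. Both molecules are neutral as drawn. The step exchanges one group on each carbon: H8 passes from C8 to C5, and N9 passes from C5 to C8. At the saddle point the reacting atoms C5, H8, C8 and N9 form a ring of four atoms. New in the products are the two bonds to these carbons: in the amidine `[H]/N=[C:8](\C)[N:9](C)C`, C8 now bears the dimethylamino group, and in formamidine, `[H]/N=[CH:5]\N`, C5 now bears the former H8. Counted from the separated molecules: electronic energies, gas phase, geometries from B3LYP-D3(BJ)/def2-SVP throughout. +1.0 kcal/mol: by so much this step's barrier moves from M06-2X/def2-TZVP, 72.2 kcal/mol, to ωB97M-V/def2-TZVP, 73.2 kcal/mol. In its class, 60 steps computed alike, the same change comes to +1.0 kcal/mol in the median and to between -0.5 kcal/mol and +1.5 kcal/mol in eight of ten: this step lies inside that span. The class moves by +1.0 kcal/mol in the median, by less than its allowance; on a single step the median may help or not; for a next step of this class computed alike, add the class's median to its barrier at M06-2X/def2-TZVP and allow 1.5 kcal/mol either way for the barrier at ωB97M-V/def2-TZVP: it held in eight of ten or more of these steps. If nothing is added, this step's barrier at M06-2X/def2-TZVP is 1.0 kcal/mol off the one at ωB97M-V/def2-TZVP; the class's median added gives a sum of 73.2 kcal/mol, 0.0 kcal/mol away: within the allowance. This step belongs to the 60 steps counted.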